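As drawn, `C[C:5](=[CH2:1])[C-:2](CC#N)[N+:6](C)=[CH2:3]>>C[C:5]1=[C:2](CC#N)[N:6](C)[CH2:3][CH2:1]1` begins from an open chain of five labelled atoms: C1, C5, C2, N6 and C3. At its centre stands C2, which bears the formal negative charge and a cyanomethyl group, whose methylene carbon separates the cyano group from C2. One neighbour, C5, carries a methyl group and a double bond to the methylene end C1. The other neighbour, N6, carries a methyl group, the formal positive charge and a double bond to the methylene end C3. The two ends of the chain, C1 and C3, carry hydrogens alone.

As drawn, from left to right, this step is a 1,5-electrocyclisation of a C-vinyl azomethine ylide.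

The one bond drawn as new is C3-C1, which joins the two methylene ends. The product `C[C:5]1=[C:2](CC#N)[N:6](C)[CH2:3][CH2:1]1` has a five-membered ring that holds N6 and four carbons, and the formal charges of the reactant are gone from it. C2-C5 rises to a double bond in the same step. C5-C1 drops to a single bond, and N6-C3 drops to a single bond. The methyl groups and the cyanomethyl group stay on the atoms that bore them.

Two questions stand open. How high is the barrier to this closure? And what becomes of that figure when the energies of the same structures are taken at other levels?

Any energy here needs its terms: the level is ωB97M-V/def2-TZVP//B3LYP-D3(BJ)/def2-SVP in the gas phase, the energies are given in electronic energy and a barrier is counted from the reactant at its lowest located minimum, unless something else is named. For the closure of the ring, the calculation arrives at a barrier of 7.8 kcal/mol at ωB97M-V/def2-TZVP//B3LYP-D3(BJ)/def2-SVP in the gas phase, in electronic energy, above the reactant at its lowest located minimum.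

That figure belongs to one saddle point, and the same saddle point carries further figures. Side by side, the barrier in electronic energy above the reactant at its lowest located minimum in the gas phase, always with the saddle point and the minima on both sides as optimised at B3LYP-D3(BJ)/def2-SVP, comes to 8.3 kcal/mol at B3LYP-D3(BJ)/def2-SVP, 9.4 kcal/mol at M06-2X/def2-TZVP, 7.5 kcal/mol at PBE0-D3(BJ)/def2-SVP, 7.6 kcal/mol at ωB97X-D/def2-SVP and 7.8 kcal/mol at ωB97M-V/def2-TZVP.

Each of these can also be held against the level at which the structures were optimised. Taking the levels one at a time, with B3LYP-D3(BJ)/def2-SVP as the reference, M06-2X/def2-TZVP//B3LYP-D3(BJ)/def2-SVP gives a barrier, counted from the reactant at its lowest located minimum, that is 1.1 kcal/mol higher, in electronic energy in the gas phase. Next, with B3LYP-D3(BJ)/def2-SVP as the reference, PBE0-D3(BJ)/def2-SVP//B3LYP-D3(BJ)/def2-SVP moves the barrier, counted from the reactant at its lowest located minimum, by no more than 0.8 kcal/mol, in electronic energy in the gas phase: the two values count as about the same. In the same comparison, with B3LYP-D3(BJ)/def2-SVP as the reference, ωB97X-D/def2-SVP//B3LYP-D3(BJ)/def2-SVP moves the barrier, counted from the reactant at its lowest located minimum, by no more than 0.7 kcal/mol, in electronic energy in the gas phase: the two values count as about the same.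

There remains the place where the step leads, the closed ring. The step has a -52.3 kcal/mol reaction energy at ωB97M-V/def2-TZVP//B3LYP-D3(BJ)/def2-SVP in the gas phase, in electronic energy, between the minima at the two ends of the path. The closure has a -46.2 kcal/mol reaction energy at B3LYP-D3(BJ)/def2-SVP in the gas phase, in electronic energy, between the minima at the two ends of the path.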